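In `C[C:3]([CH3:6])=[C:8](C)[N-:10][N+:2]#[C:7]c1c(F)c(F)c(F)c(F)c1F>>C[C:3](=[CH2:6])/[C:8](C)=[N:10]\[N:2]=[CH:7]\c1c(F)c(F)c(F)c(F)c1F` there is one bond to make, H6-C7, and one to break, H6-C6. As drawn, from left to right, this step is a [1,6] shift of hydrogen from a methyl group, cis to the dipole on the far carbon of the vinyl group, to the nitrile carbon of an N-vinyl nitrile imine, giving an azine. This shift is one of two rival steps of this nitrile imine, and this calculation does not show it to beat the other, ring closure to a 4H-pyrazole.

The reactant carries its formal charges on two neighbouring nitrogens: N10 is negative and N2 is positive. N2 is joined to C7 by a triple bond, and C7 bears a pentafluorophenyl group and, in the reactant, no hydrogen. On the other side of the nitrogen pair, N10 is attached to C8, which holds a methyl group and is double-bonded to C3. C3 bears two methyl groups, and the carbon of one of them, C6, holds H6 beside two further hydrogens. The chain from C6 to C7 runs through C3, C8, N10 and N2, six heavy atoms in all, and H6 passes from one end of it to the other. In the product C6 is a terminal methylene carbon with two hydrogens: C6-C3 rises to a double bond, and C3-C8 drops to a single bond. C8-N10 rises to a double bond. N2-C7, a triple bond in the reactant, is a double bond in the product, and C7 holds the former H6 and the pentafluorophenyl group. The product carries no formal charges, and its chain shows three double bonds alternating with two single bonds.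

The level is B3LYP-D3(BJ)/def2-SVP throughout, and the kind of energy is electronic; nothing was optimised in a solvent model: the gas-phase geometries are kept, and the energy in such a model is computed on them as they are; every barrier is taken from the reactant at its lowest located minimum. From the gas phase to a conductor-like polarizable continuum model of toluene this step's barrier goes from 24.8 kcal/mol to 24.3 kcal/mol, a shift of -0.5 kcal/mol with the change of medium. Taking the 99 counted steps of the class together, this change of medium moves the barrier by -0.3 kcal/mol in the median; -0.5 kcal/mol to -0.1 kcal/mol covers eight of ten steps; this step, itself counted, lies at the lower edge of that span. When a further step of the class is taken up, the class's rule gives that step's barrier in the conductor-like model of toluene as the one in the gas phase less 0.3 kcal/mol, plus or minus 0.2 kcal/mol, the farthest that the span runs from its median; the margin tells how well the one medium's barrier can stand in for the other's, nothing on the continuum model's accuracy; at 0.2 kcal/mol the margin is over half of the median's 0.3 kcal/mol: the rule says which way the barrier shifts rather than how far. Carried out on this step, the rule gives 24.8 kcal/mol less 0.3 kcal/mol, that is 24.5 kcal/mol; in the conductor-like model of toluene the calculation finds 24.3 kcal/mol; the two lie 0.2 kcal/mol apart, inside the margin; without the 0.3 kcal/mol of the rule the gap is 0.5 kcal/mol.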